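Which bonds have to be made and broken in `CC[C:8](/[CH:1]=[N:6]/COC(C)=O)=[N+:2]=[N-:7]>>CC[c:8]1[cH:1][n:6](COC(C)=O)[n:7][n:2]1`? N6-N7 forms, and no bond is broken outright. C1-C8, a single bond in the open chain, gains double-bond character, while the double bonds C1-N6 and C8-N2 drop in order. The step drawn here, read from left to right, is a ring closure of an alpha-diazoimine to a 1,2,3-triazole.

How do you read that off the structures? Follow the open chain: N7, N2, C8, C1, N6. N7 and N6 are its two ends. N7 is the terminal nitrogen of the diazo unit and has a formal negative charge, and N2 beside it has the formal positive charge. C8 carries the ethyl group. C1 carries one hydrogen and is double-bonded to N6, and N6 carries the chain with the ester group. Join the two ends and a ring of five atoms closes: C8, C1, N6, N7 and N2. The ethyl group stays on C8, the ester chain stays on N6, and the product as drawn has no formal charges.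

All of that you can read from the drawing. The energies you cannot. How high is the barrier, how much does that number depend on the level, and where does the reaction energy come out? Those questions stay open until the calculation speaks.

The saddle point and the minima on both sides were optimised at B3LYP-D3(BJ)/def2-SVP, and every other level here is a single point on those geometries. The setting, unless another is named: electronic energy, B3LYP-D3(BJ)/def2-SVP, the gas phase, with a barrier measured from the reactant at its lowest located minimum. For this ring closure the calculation finds a barrier of 10.0 kcal/mol in electronic energy above the reactant at its lowest located minimum at B3LYP-D3(BJ)/def2-SVP in the gas phase. What do the single points give? One of them brings a barrier of 10.5 kcal/mol in electronic energy above the reactant at its lowest located minimum at B3LYP-D3(BJ)/def2-TZVP//B3LYP-D3(BJ)/def2-SVP in the gas phase. The other brings a barrier of 12.1 kcal/mol in electronic energy above the reactant at its lowest located minimum at M06-2X/6-31G(d)//B3LYP-D3(BJ)/def2-SVP in the gas phase.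

Now the reaction energies. The step as optimised has a reaction energy that comes to -21.1 kcal/mol in electronic energy between the reactant and the product, each at its lowest located minimum at B3LYP-D3(BJ)/def2-SVP in the gas phase. The first single point gives a reaction energy that comes to -18.7 kcal/mol in electronic energy between the reactant and the product, each at its lowest located minimum at B3LYP-D3(BJ)/def2-TZVP//B3LYP-D3(BJ)/def2-SVP in the gas phase. The second single point gives a reaction energy that comes to -26.2 kcal/mol in electronic energy between the reactant and the product, each at its lowest located minimum at M06-2X/6-31G(d)//B3LYP-D3(BJ)/def2-SVP in the gas phase.

How far does each single point stand from the geometry's own level? Take the barrier, and take the levels in the same order. Going from B3LYP-D3(BJ)/def2-SVP to B3LYP-D3(BJ)/def2-TZVP//B3LYP-D3(BJ)/def2-SVP, in electronic energy in the gas phase, moves the barrier, counted from the reactant at its lowest located minimum, by 0.5 kcal/mol: the two values count as about the same. And the other single point? Going from B3LYP-D3(BJ)/def2-SVP to M06-2X/6-31G(d)//B3LYP-D3(BJ)/def2-SVP, in electronic energy in the gas phase, raises the barrier, counted from the reactant at its lowest located minimum, by 2.1 kcal/mol.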